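Question: which bonds change in the step `N#Cc1ccc([C@@H:1]([CH:4]=[CH2:3])[S:9][C:5]#[N:2])cc1>>N#Cc1ccc(/[CH:1]=[CH:4]/[CH2:3][N:2]=[C:5]=[S:9])cc1`, and where does this step stand in its class?

On the left, C1 carries one hydrogen, a benzene ring with a cyano group para to C1, a vinyl group made up of C4 and its terminal methylene C3, and the sulfur atom S9. S9 is bonded to C5, and C5 is triple-bonded to N2, which makes this a thiocyanate group attached to C1 through sulfur. C1 is a stereocentre. As drawn, from left to right, this step is a [3,3]-sigmatropic rearrangement of an allylic cyanate or thiocyanate to an isocyanate or isothiocyanate.

The product is an open chain: the ring on C1, then C4, then the methylene C3, then N2 of an isothiocyanate group, with C5 between N2 and the terminal sulfur S9. It has no stereocentre, and its alkene is drawn trans. N2-C3 is the new bond, and S9-C1 is lost. C1-C4 rises to a double bond, and C4-C3 drops to a single bond. C5-S9 rises to a double bond, and N2-C5 drops from a triple to a double bond. At the transition state, the reacting atoms form a ring of six atoms.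

Each reaction energy is taken between the reactant and the product, each at its lowest located minimum; one set of geometries, optimised at B3LYP-D3(BJ)/def2-SVP, serves both levels; electronic energies in the gas phase are used throughout. This step's reaction energy reads -17.9 kcal/mol at B3LYP-D3(BJ)/def2-SVP and -8.8 kcal/mol at ωB97M-V/def2-TZVP; the shift is +9.1 kcal/mol. In this class, with 378 steps counted, the shift has its median at +5.6 kcal/mol; +2.3 kcal/mol to +8.8 kcal/mol holds eight of ten; this step, one of those counted, lies over that span. For a further step in this class, the estimate of the reaction energy at ωB97M-V/def2-TZVP is the value at B3LYP-D3(BJ)/def2-SVP plus 5.6 kcal/mol, give or take 3.3 kcal/mol, that span's farthest reach from its median; the margin tells how well the one level can stand in for the other in this class, not how accurate either is. On this step: -17.9 kcal/mol plus 5.6 kcal/mol gives -12.3 kcal/mol; the value computed at ωB97M-V/def2-TZVP is -8.8 kcal/mol; the difference, 3.5 kcal/mol, is outside the margin.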